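`C=[C:5]=[N:9]C.[H]/N=[C:7](/C)[O:4]C`

C7-N9 and O4-C5 have to be made and C7-O4 has to be broken: what does that ask of the two molecules in `C=[C:5]=[N:9]C.[H]/N=[C:7](/C)[O:4]C>>[H]/N=[C:7](/C)[N:9](C)[C:5](=C)[O:4]C`? A carbon-nitrogen bond forms, a carbon-oxygen bond forms, a carbon-oxygen bond breaks and a carbon-nitrogen double bond becomes a single bond: this pattern the step shares with the other members of its class, steps that start from two molecules, all from a public data set, all recomputed at one level. Of a structure only the changing bonds, and which of them have an atom in common, decide on membership; 10 non-hydrogen atoms is the largest member's size.

One molecule, `C=[C:5]=[N:9]C`, is a ketenimine. Its methylene carbon is double-bonded to C5, C5 is double-bonded to N9, and N9 bears a methyl group. C5 stands between two double bonds and carries no hydrogen, and N9 has two neighbours. The other molecule, `[H]/N=[C:7](/C)[O:4]C`, is an imidate. Its C7 bears a methyl group, O4 and a doubly bonded nitrogen with one hydrogen on it, and O4 bears a methyl group as well. No formal charge stands on any atom of either molecule. C7-N9 forms between N9 of the ketenimine and the imidate carbon C7. O4-C5 forms between the methoxy oxygen of the imidate and C5. C7-O4 breaks, and N9-C5 drops to a single bond. C7, N9, C5 and O4 are the reacting atoms, and at the saddle point they form a ring of four atoms. New in the product, `[H]/N=[C:7](/C)[N:9](C)[C:5](=C)[O:4]C`, are C7-N9 and O4-C5: N9 now bears C7, C5 and its methyl group, C5 bears N9, O4 and the doubly bonded methylene carbon, and C7 bears N9 where it bore O4.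

The two barriers told here count from the separated molecules; in this class two molecules meet at the saddle point; all at B3LYP-D3(BJ)/def2-SVP, geometries and harmonic frequencies too, as ideal gases at 298.15 K and 1 atm each. A free energy of activation holds more than the electronic barrier: the changes in zero-point energy and thermal enthalpy, and the entropy change times minus the temperature. The electronic barrier of this step, 43.4 kcal/mol, becomes 56.7 kcal/mol in free energy: the correction amounts to +13.3 kcal/mol. By itself the entropy term is +13.4 kcal/mol: two molecules that moved freely are one unit at the saddle point, and that motion is now vibration. The class is counted over 65 steps: their median correction is +12.3 kcal/mol, and four in five of them fall between +10.7 kcal/mol and +14.0 kcal/mol; the step told here lies inside that range. Adding 12.3 kcal/mol to the electronic barrier of each of these steps gave the one in free energy to within 1.7 kcal/mol in at least four cases in five: the margin to keep. This step's own sum, 55.7 kcal/mol, misses the computed 56.7 kcal/mol by 1.0 kcal/mol: inside the margin.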